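How far along its path does the saddle point of this step lie, and does the step go with the rest of its class?

Let us begin at the reactant end of the path, with every bond as drawn in the starting molecule: `CCOC(=O)c1ccc(-[c:7]2[n:8][s:6][c:3](=O)[o:9]2)o1>>CCOC(=O)c1ccc([C:7]#[N+:8][S-:6])o1.O=[C:3]=[O:9]`. As drawn, from left to right, this step is a loss of carbon dioxide from a 1,3,4-oxathiazol-2-one to a nitrile sulfide.

Take the reactant apart by eye. It holds two five-membered rings, joined by one single bond. One of them is a furan. The furan carries an ethyl ester group on one of the carbons next to its ring oxygen, and the other ring on the second carbon next to that oxygen.

That other ring is the one that reacts, so walk round it. C7 is bonded to N8, N8 to S6, S6 to C3, C3 to O9, and O9 back to C7. C7 is the atom that bears the furan, and the ring oxygen of the furan stands next to the furan carbon attached to C7. C3 carries a carbonyl oxygen outside the ring, which puts it between S6, O9 and that carbonyl oxygen. N8, S6 and O9 carry no substituent. The ethyl ester group sits on the furan, away from all of these atoms, and the drawing leaves it the same on both sides of the arrow.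

Now read the right-hand side. The first product, `CCOC(=O)c1ccc([C:7]#[N+:8][S-:6])o1`, keeps the furan and the ester group, and from the furan it continues through C7 and N8 to S6. C7-N8 is drawn there as a triple bond, with a positive formal charge on N8 and a negative one on S6. The second product, `O=[C:3]=[O:9]`, is carbon dioxide, made of C3, O9 and the carbonyl oxygen.

So two bonds of the ring break: C7-O9 and S6-C3. The step forms no bond between atoms that were apart in the reactant. The other changes lie in bonds that stay: C7-N8 is a ring bond on the left and a triple bond on the right, and C3-O9 rises to a double bond.

At B3LYP-D3(BJ)/def2-SVP in the gas phase: electronic energies, counted from the minimum at the reactant end of the path; a bond's progress is the share made of its change in Wiberg bond order between the path's two ends. The step has a barrier of 35.4 kcal/mol and a reaction energy of +7.4 kcal/mol. The saddle point in numbers: C7-O9 2.01 Å (bond order 0.29) and S6-C3 2.24 Å (bond order 0.50). There the two breaking bonds have come 62% of their way on the mean; in its class, 144 steps computed alike, the median is 62% and eight of ten lie between 61% and 62%: this step lies at the upper edge of that span, within a point of its end. Halved at the median of their reaction energies, +8.4 kcal/mol, these steps show a median of 62% at the saddle points of the less uphill half and of 62% in the other half: within a point of each other: in this class the two halves do not part; this step is of the less uphill half. The 116 classes computed alike, cut in three by their median reaction energies: in the most downhill third (-107.7 kcal/mol to -31.9 kcal/mol) the classes' saddle points lie at a median of 27%, in the middle third at 40%, in the third at the uphill end (-6.0 kcal/mol to +37.8 kcal/mol) at 51%; this step's class, at +8.4 kcal/mol, is of the last third; for related steps textbooks know this direction, the more downhill the earlier the saddle point, as the Hammond postulate. Of every 100 steps of this step's class 100 have the bond in C7-O9's place further along at the saddle point, 0 the one in S6-C3's place, and in 0 the two are level or no call can be made; in this step C7-O9 is the further along. A next step of this step's class has one point to allow for around the class's median: eight of ten or more of its steps keep within that. With the geometries unchanged, a better level, ωB97M-V/def2-TZVP, gives this step a barrier of 44.0 kcal/mol and a reaction energy of +17.9 kcal/mol. At ωB97M-V/def2-TZVP the median reaction energy for this step's class would be about +17 kcal/mol in place of +8.4 kcal/mol.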